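`O=[S:7]1(=O)[CH2:2][CH:3]=[CH:8][C@@H:1]1c1cccc(Cl)c1`

Groups first. C1 carries a meta-chlorophenyl ring and one hydrogen, and it is bonded straight to the sulfonyl sulfur S7, which holds two doubly bonded oxygens. The other carbon on S7 is C2, a methylene with two hydrogens and no substituent. C8 is the ring neighbour of C1, and C8 is double-bonded to C3; each of these two alkene carbons bears one hydrogen, and C3 is in turn bonded to C2. The reaction as drawn: `O=[S:7]1(=O)[CH2:2][CH:3]=[CH:8][C@@H:1]1c1cccc(Cl)c1>>O=[S:7]=O.Clc1cccc(/[CH:1]=[CH:8]/[CH:3]=[CH2:2])c1`. The step drawn here, read from left to right, is a cheletropic loss of sulfur dioxide from a 3-sulfolene to a diene.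

The reactant has two rings: a benzene ring with a chlorine on it, and a five-membered ring of one sulfur and four carbons. C1 is the one stereocentre as drawn. The two carbons on S7 differ: C1 bears the aryl group and C2 bears hydrogens alone. The chlorine stands meta to C1 on the benzene ring, and that whole aryl group stays untouched in this step.

Two bonds break: C2-S7 and C1-S7. S7 keeps both its oxygens and ends up as free sulfur dioxide, a separate molecule. C2-C3 rises to a double bond, C8-C1 rises to a double bond, and C3-C8 drops to a single bond. The product is an open chain of four carbons with two conjugated double bonds: C2 is now a terminal methylene, and C1 bears the aryl group and one hydrogen, with its double bond to C8 drawn trans and its stereocentre gone.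

Both barriers are electronic energies in the gas phase, counted from the reactant at its lowest located minimum, on geometries from B3LYP-D3(BJ)/def2-SVP. This step's barrier is 26.8 kcal/mol at M06-2X/def2-TZVP and 29.5 kcal/mol at ωB97M-V/def2-TZVP: it moves by +2.7 kcal/mol. Among the 477 steps of its class computed alike the median move is +2.1 kcal/mol; between +1.7 kcal/mol and +2.7 kcal/mol lie eight of ten: this step lies at the upper edge of that span. For a next step of this class computed alike: add the class's median to the barrier at M06-2X/def2-TZVP and allow for 0.6 kcal/mol: so near the sum came to the barrier at ωB97M-V/def2-TZVP in eight of ten or more of these steps. For this step too the sum came within the allowance: 28.9 kcal/mol, 0.6 kcal/mol from its barrier at ωB97M-V/def2-TZVP.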